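`N#CC[N:5]=[N+:4]=[N-:2].N#CC[CH:1]=[CH2:9]`

The ring where the bonds change has five atoms: N5, N4, N2, C1 and C9. The step as drawn is `N#CC[N:5]=[N+:4]=[N-:2].N#CC[CH:1]=[CH2:9]>>N#CC[N:5]1[N:4]=[N:2][C@@H:1](CC#N)[CH2:9]1`. The step drawn here, read from left to right, is a 1,3-dipolar cycloaddition of an azide to an alkene.

Left side, two molecules. `N#CC[N:5]=[N+:4]=[N-:2]` is cyanomethyl azide: a chain of three nitrogens, with the formal plus charge on the middle atom N4, the formal minus charge on the terminal atom N2, and a cyanomethyl group on N5. `[CH2:9]=[CH:1]CC#N` is a terminal alkene in which C9 is the methylene end and C1 carries a cyanomethyl group of its own.

Right side, one molecule: `N#CC[C@H:1]1[CH2:9][N:5](CC#N)[N:4]=[N:2]1`, a neutral triazoline. Two bonds are new here, N5-C9 and N2-C1. Reading the labels carefully: the nitrogen with the cyanomethyl group bonds to the methylene end of the alkene, and the terminal nitrogen bonds to the substituted alkene carbon. C9-C1 drops to a single bond. N5-N4 drops to a single bond as well. The drawing has no bond that breaks outright, and every atom of the two molecules ends up in the one product. The formal charges on N4 and N2 are gone on the right. C1 is a stereocentre in the product, drawn as one configuration; the left side has none.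

A single level serves throughout, B3LYP-D3(BJ)/def2-SVP in the gas phase, for geometries and harmonic frequencies too; in this class two molecules become one; both reaction energies are taken between the separate, relaxed molecules of the two sides, the reactant side's energy being taken off the product side's; free energies are for ideal gases at 298.15 K, each species at 1 atm. For this step the calculation gives a reaction energy of -31.6 kcal/mol in electronic energy and of -14.2 kcal/mol in free energy: its correction is +17.4 kcal/mol. By itself the entropy term is +14.2 kcal/mol: of two molecules' translation and rotation only one molecule's is left in the product; the remaining +3.2 kcal/mol of the correction comes from zero-point energy and thermal enthalpy. Leaving the class aside and counting all 22,021 computed steps in which two molecules become one, none larger than 28 non-hydrogen atoms, around a median of +18.1 kcal/mol, four in five of the corrections lie from +16.1 kcal/mol to +19.7 kcal/mol; for a similar step of a class not counted here: add 18.1 kcal/mol to its electronic reaction energy; margin 2.0 kcal/mol. That margin comes from the classes counted, most of them cycloadditions, and does not hold for every class: many steps that join two molecules add only about 15 kcal/mol. In this class by itself 636 steps are counted: a median correction of +17.5 kcal/mol, with four in five from +16.6 kcal/mol to +18.5 kcal/mol; the step told here stands inside that range. For a further step of the class: add 17.5 kcal/mol to its electronic reaction energy to obtain the one in free energy; margin 1.0 kcal/mol (how far that range reaches from its median); neither margin says how accurate a reaction energy is at this level: each measures the spread of the correction. For this step the count of molecules alone leads to -13.5 kcal/mol, the calculation to -14.2 kcal/mol: a gap of 0.7 kcal/mol, inside the count's margin of 2.0 kcal/mol. The class's rule yields -31.6 kcal/mol plus 17.5 kcal/mol, that is -14.1 kcal/mol, and leaves 0.1 kcal/mol to the computed -14.2 kcal/mol: inside the class's margin of 1.0 kcal/mol; on this step the class's rule is the closer of the two.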